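`COC[C:4](=[O:2])[CH2:6][B:9](C)C`

Take a look at the atoms that will react. C4 is a carbonyl carbon, double-bonded to O2, and it carries a methoxymethyl group. Beside it stands C6, a methylene carbon, and C6 carries B9, a boron atom with two methyl groups. Here is the whole step: `COC[C:4](=[O:2])[CH2:6][B:9](C)C>>COC[C:4]([O:2][B:9](C)C)=[CH2:6]`. As drawn, from left to right, this step is a 1,3-shift of boron from carbon to oxygen in an alpha-boryl ketone.

What has to change? B9-O2 forms and B9-C6 breaks, while C6-C4 gains double-bond character and C4-O2 drops to a single bond.

What would you predict from the drawing alone? One would expect a clearly downhill step. The forecaster reasoned that boron should bind oxygen far more tightly than carbon. It argued that the oxygen lone pair should also donate into the empty orbital on boron in the product. It reasoned that trading a carbonyl pi bond for a weaker carbon-carbon pi bond would cost something, but that the boron-oxygen gain should outweigh it.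

And the climb? The forecaster thought that the compact arrangement around boron would cost some energy. It expected the strong Lewis acidity of the dimethylboryl group to make the step facile, with no charges to separate.

Now for the numbers. What follows is electronic energy at ωB97M-V/def2-TZVP on geometries from B3LYP-D3(BJ)/def2-SVP in the gas phase wherever nothing else is named, with each barrier counted from the reactant at its lowest located minimum. Start from bare electronic energy, where the calculation finds a barrier in electronic energy above the reactant at its lowest located minimum at ωB97M-V/def2-TZVP//B3LYP-D3(BJ)/def2-SVP in the gas phase that comes to 9.0 kcal/mol. The blind forecast of 13.0 kcal/mol for the barrier in electronic energy above the reactant at its lowest located minimum at ωB97M-V/def2-TZVP//B3LYP-D3(BJ)/def2-SVP in the gas phase came out 4.0 kcal/mol too high.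

What does zero-point energy do to that? Going from electronic energy to electronic energy with zero-point energy at B3LYP-D3(BJ)/def2-SVP in the gas phase moves the barrier, counted from the reactant at its lowest located minimum, by 0.2 kcal/mol, which counts as about the same.

And enthalpy? The enthalpy of activation is the enthalpy difference between the saddle point and the reactant, which takes in the zero-point and thermal energy terms as well as the electronic energy. For this step you have a barrier in enthalpy above the reactant at its lowest located minimum at ωB97M-V/def2-TZVP//B3LYP-D3(BJ)/def2-SVP in the gas phase that comes to 8.0 kcal/mol.

Free energy comes next, with a barrier in free energy (harmonic, 1 atm) above the reactant at its lowest located minimum at ωB97M-V/def2-TZVP//B3LYP-D3(BJ)/def2-SVP in the gas phase that comes to 11.0 kcal/mol. Going from electronic energy to free energy (harmonic, 1 atm) at B3LYP-D3(BJ)/def2-SVP in the gas phase raises the barrier, counted from the reactant at its lowest located minimum, by 2.0 kcal/mol.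

Now switch the treatment of the low modes, and you find a barrier in free energy (low modes after Grimme, 1 atm) above the reactant at its lowest located minimum at ωB97M-V/def2-TZVP//B3LYP-D3(BJ)/def2-SVP in the gas phase that comes to 10.0 kcal/mol. Going from electronic energy to free energy (low modes after Grimme, 1 atm) at B3LYP-D3(BJ)/def2-SVP in the gas phase moves the barrier, counted from the reactant at its lowest located minimum, by 1.0 kcal/mol, which counts as about the same.

What about the standard state? The harmonic treatment then gives a barrier in free energy (harmonic, 1 M) above the reactant at its lowest located minimum at ωB97M-V/def2-TZVP//B3LYP-D3(BJ)/def2-SVP in the gas phase that comes to 11.0 kcal/mol. Grimme's treatment gives a barrier in free energy (low modes after Grimme, 1 M) above the reactant at its lowest located minimum at ωB97M-V/def2-TZVP//B3LYP-D3(BJ)/def2-SVP in the gas phase that comes to 10.0 kcal/mol.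

Where does the step lead? The path ends with a reaction energy in electronic energy between the minima at the two ends of the path at ωB97M-V/def2-TZVP//B3LYP-D3(BJ)/def2-SVP in the gas phase that comes to -17.1 kcal/mol. The geometry method gives a reaction energy in electronic energy between the minima at the two ends of the path at B3LYP-D3(BJ)/def2-SVP in the gas phase that comes to -17.7 kcal/mol. The separated molecules show a reaction energy in electronic energy between the separate, relaxed molecules of the two sides at ωB97M-V/def2-TZVP//B3LYP-D3(BJ)/def2-SVP in the gas phase that comes to -17.4 kcal/mol. The blind forecast of -22.0 kcal/mol for the reaction energy in electronic energy between the separate, relaxed molecules of the two sides at ωB97M-V/def2-TZVP//B3LYP-D3(BJ)/def2-SVP in the gas phase came out 4.6 kcal/mol too low.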